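`NC(=O)[C@@H:8]1[NH:6][CH2:9]1`

A primary amide group sits on C8 of the three-membered ring in `NC(=O)[C@@H:8]1[NH:6][CH2:9]1>>NC(=O)[CH2:8][NH+:6]=[CH-:9]`, while C9 next to it carries two hydrogens, H9 among them, and N6 carries one. A carbon-hydrogen bond forms, a carbon-carbon bond breaks, a carbon-hydrogen bond breaks and a carbon-nitrogen single bond becomes a double bond: this step and the other members of its class, steps that start from one molecule, taken from two public data sets and computed anew, share this pattern of bonds. Membership goes by the changing bonds and by which of them share an atom, not by what else the molecule bears; the largest member has 10 non-hydrogen atoms. C8 holds one hydrogen besides the amide carbon, and the carbonyl oxygen and amino group of the amide stand one atom away from the ring. All three ring bonds are single, and the reactant carries no formal charge. H9 passes from C9 to C8: C9-H9 breaks and C8-H9 forms. The two carbons that exchange H9 are the ends of C8-C9, which breaks too, and the ring opens. C9-N6 rises to a double bond. The product `[CH-:9]=[NH+:6][CH2:8]C(N)=O` is an open chain in which C8 is a methylene carbon between the amide carbon and N6. N6 bears one hydrogen and a formal positive charge; C9, the chain end, bears one hydrogen and a formal negative charge. The two formal charges stand on neighbouring atoms and cancel, so the molecule has a net charge of zero. Barriers from the minimum at the reactant end of the path, in electronic energy, in the gas phase, on geometries optimised at B3LYP-D3(BJ)/def2-SVP. This step's barrier is 74.8 kcal/mol at M06-2X/def2-TZVP and 72.2 kcal/mol at ωB97M-V/def2-TZVP: it moves by -2.6 kcal/mol. The 94 steps of its class computed alike show -0.3 kcal/mol in the median for that change, eight of ten between -1.1 kcal/mol and +1.1 kcal/mol: this step lies under the lower end of that span. In the median the class hardly moves, by -0.3 kcal/mol: what matters is the allowance; what carries over to a next step computed alike is the barrier at M06-2X/def2-TZVP plus the class's median, with an allowance of 1.4 kcal/mol, as an estimate of the barrier at ωB97M-V/def2-TZVP: in the class itself that held for eight of ten or more of the steps. This step's own barriers, 74.8 kcal/mol at M06-2X/def2-TZVP and 72.2 kcal/mol at ωB97M-V/def2-TZVP, differ by 2.6 kcal/mol; once the median is added the distance is 2.3 kcal/mol (the sum: 74.5 kcal/mol): outside the allowance. This step is itself among the 94 steps counted.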